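The structures of `CO/[C:5](=[CH:10]/[CH:4]=[CH:11]\[CH:7]=[CH2:3])[CH2:9]C>>CO[C:5](/[CH:10]=[CH:4]\[CH:11]=[CH:7]/[CH3:3])=[CH:9]\C` place a methoxy group on C5 and a methyl group on C9, the atom next to C5. As drawn, from left to right, this step is a [1,7]-sigmatropic hydrogen shift.

C9 is the methylene carbon of an ethyl group on C5, and it carries two hydrogens, of which H9 is the one that moves. The three partners of C5 are the methoxy oxygen, C9 and C10, and C5 carries no hydrogen. From C5 an unbranched carbon chain runs through C10, C4, C11 and C7 to C3, a terminal methylene group with two hydrogens. C10, C4, C11 and C7 each carry one hydrogen and no substituent. Along this chain the reactant has three double bonds, C5-C10, C4-C11 and C7-C3, linked by the single bonds C10-C4 and C11-C7. C9 and C3, the two carbons that share H9 in this step, stand at the ends of a stretch of seven carbons, with five carbons between them.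

One bond breaks and one forms: H9-C9 breaks, and H9-C3 forms. The other six changes lie in the carbon chain. C9-C5, C10-C4 and C11-C7 each rise to a double bond, while C5-C10, C4-C11 and C7-C3 each drop to a single bond. The oxygen of the methoxy group stands on none of the bonds that change, and the eight carbons stay connected in the same sequence.

The product is new at its two ends. C3 now closes the chain as a methyl group, holding the former H9 beside its two original hydrogens. C9 now bears one hydrogen and its methyl group, and it is doubly bonded to C5, which still bears the methoxy group.

Counted from the reactant at its lowest located minimum; in this class one molecule passes through the saddle point; all at B3LYP-D3(BJ)/def2-SVP, geometries and harmonic frequencies too, as an ideal gas at 298.15 K and 1 atm. A Gibbs free energy of activation adds to the electronic barrier the changes in zero-point energy, thermal enthalpy and, times minus the temperature, entropy. A correction of -1.2 kcal/mol leads from 24.0 kcal/mol in electronic energy to 22.8 kcal/mol in free energy. Over 333 counted reactions of the class: a median of -0.6 kcal/mol, -1.4 kcal/mol to 0.0 kcal/mol for four in five; here it lies inside that range. A margin of 0.8 kcal/mol around the electronic barrier less 0.6 kcal/mol took in at least four in five of these reactions: keep it for a further reaction. 24.0 kcal/mol less 0.6 kcal/mol leaves 23.4 kcal/mol; computed: 22.8 kcal/mol; the gap, 0.6 kcal/mol, lies inside the margin.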